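`CC(=O)Oc1cccc(-[n:2]2[n:8][c:3](C)[o:7][c:9]2=O)c1`

Two bonds have to break, C3-O7 and N2-C9, in the change drawn as `CC(=O)Oc1cccc(-[n:2]2[n:8][c:3](C)[o:7][c:9]2=O)c1>>CC(=O)Oc1cccc([N-:2][N+:8]#[C:3]C)c1.O=[C:9]=[O:7]`. The step drawn here, read from left to right, is a loss of carbon dioxide from a 1,3,4-oxadiazol-2(3H)-one to a nitrile imine. The starting molecule is a five-membered ring of two nitrogens, one oxygen and two carbons, with a benzene ring on one of the nitrogens. Going round the ring, N2 is joined to N8, N8 is double-bonded to C3, C3 is joined to O7, O7 to C9, and C9 back to N2. C3 carries a methyl group. C9 carries a carbonyl oxygen outside the ring. N2 carries the benzene ring, and on that benzene ring an acetoxy group stands meta to N2. The product side has two separate molecules. One is carbon dioxide, built from C9, its carbonyl oxygen and O7, and in it C9-O7 rises to a double bond. The other is the open chain `C[C:3]#[N+:8][N-:2]c1cccc(OC(C)=O)c1`, which runs from the methyl group through C3 and N8 to N2, with the benzene ring at the N2 end. C3-N8, a double bond in the ring, is drawn as a triple bond in this chain. N8 bears a formal positive charge and N2 a formal negative charge, and the chain as a whole is neutral. No bond appears between atoms that started apart. With C3-O7 gone, C3 has N8 and its methyl group as its partners, and with N2-C9 gone, N2 has N8 and a benzene ring carbon as its partners. One set of geometries, optimised at B3LYP-D3(BJ)/def2-SVP, serves both levels; the energies are electronic, in the gas phase; reaction energies are differences between the separate, relaxed molecules of the two sides. At M06-2X/def2-TZVP this step's reaction energy is 44.8 kcal/mol; at ωB97M-V/def2-TZVP it is 47.6 kcal/mol, a shift of +2.8 kcal/mol. For this class (111 counted steps), the median shift is +2.5 kcal/mol and eight of ten fall between +1.6 kcal/mol and +3.8 kcal/mol; this step, one of those counted, lies inside that span. Given a further step of the class, the estimate of the reaction energy at ωB97M-V/def2-TZVP is the value at M06-2X/def2-TZVP plus 2.5 kcal/mol, allowing 1.3 kcal/mol, as far as that span reaches from the median; that margin is on the change of level alone. On this step: 44.8 kcal/mol plus 2.5 kcal/mol gives 47.3 kcal/mol, against 47.6 kcal/mol at ωB97M-V/def2-TZVP, a gap of 0.3 kcal/mol, inside the margin.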